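Here is the step as drawn, and you start with the groups on its reacting atoms: `C/[N:1]=[N+:8](\C)[N-:9]C(=O)C(F)(F)F.CO[C:3](C)=[CH2:6]>>CO[C@@:3]1(C)[N:9](C(=O)C(F)(F)F)[N:8](C)[N:1](C)[CH2:6]1`. As drawn, from left to right, this step is a 1,3-dipolar cycloaddition of an azimine to an alkene. What sits along the azimine? You have three nitrogens in a chain. N1 carries a methyl group and a double bond to N8. N8, the middle atom, carries another methyl group and the formal positive charge. N9, at the other end, carries the formal negative charge and a trifluoroacetyl group. And the alkene? C3 carries a methoxy group and a methyl group, and C6 is a plain methylene end. Which bonds are new on the product side? Two bonds form, N1-C6 and N9-C3. The nitrogen with the methyl group thus meets the methylene end, and the nitrogen with the trifluoroacetyl group meets the carbon with the methoxy group. Which bonds are gone? No bond breaks outright in the drawing: N1-N8 drops to a single bond, and C6-C3 drops to a single bond. What molecule do you have at the end? It is one neutral molecule, a saturated five-membered ring of three adjacent nitrogens and two carbons, with no formal charge left on N8 or N9. C3 is drawn as a stereocentre, its four different neighbours being the methoxy oxygen, the methyl group, N9 and C6. All energies are electronic energies in the gas phase; a reaction energy is the difference between the separate, relaxed molecules of the two sides; the geometries come from B3LYP-D3(BJ)/def2-SVP and stay the same at both levels. From B3LYP-D3(BJ)/def2-SVP to ωB97M-V/def2-TZVP this step's reaction energy goes from -43.1 kcal/mol to -43.2 kcal/mol, a shift of -0.1 kcal/mol. Over 232 counted steps of this class, the median shift is -1.5 kcal/mol, with eight of ten between -2.9 kcal/mol and -0.2 kcal/mol; this step, one of those counted, lies over that span. For a further step in this class, take 1.5 kcal/mol off its reaction energy at B3LYP-D3(BJ)/def2-SVP to estimate the one at ωB97M-V/def2-TZVP, give or take 1.4 kcal/mol (how far the span above reaches from its median); such a margin covers the move from one level to the other and says nothing of the error left at the second. Worked on this step, -43.1 kcal/mol less 1.5 kcal/mol makes -44.6 kcal/mol; the calculation at ωB97M-V/def2-TZVP has -43.2 kcal/mol; the difference, 1.4 kcal/mol, is inside the margin; a step beyond the span's end nearer the median can still lie inside the margin, which is the span's longer side.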